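Notes to self: one halogen swapped on a diene. In the chloro member the diene is `[CH2:3]=[CH:2][C:4](=[CH2:5])Cl`, with the chlorine on C4. In the fluoro member the diene is `[CH2:3]=[CH:2][C:4](=[CH2:5])F`, with fluorine on that same carbon. The partner in both is `C=CC(=O)[CH:8]=[CH2:6]`. Its carbonyl group sits on C8, and C6 is a methylene end. The two bonds that form are C5-C6 and C3-C8. C4 is bonded to C2 and C5 and takes on no new neighbour, but C5 does, and this puts the halogen right next to an atom that gains a bond. In the ring, C2-C4 rises to a double bond, while C3-C2, C4-C5 and C8-C6 each drop to a single bond. The path in question is exo, with the carbonyl group s-cis to the reacting C8-C6 double bond, and the reacting atoms form a ring of six atoms at the transition state.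

The forecaster reasoned that fluorine would withdraw more strongly than chlorine and leave C3 and C5 less nucleophilic. It also thought that the softer chlorine might feel some attractive dispersion with the incoming dienophile. From both points the chloro diene should have the lower barrier. The forecaster judged that the halogen's distance from the forming bonds would limit the difference.

Unless something else is named, an energy here is an electronic energy at ωB97M-V/def2-TZVP on geometries from B3LYP-D3(BJ)/def2-SVP in the gas phase, and a barrier is counted from the separated molecules. The blind forecast that the chloro member would have the lower barrier holds: the barrier in electronic energy above the separated molecules at ωB97M-V/def2-TZVP//B3LYP-D3(BJ)/def2-SVP in the gas phase for the fluoro member, 15.8 kcal/mol, is higher than that for the chloro member, 14.7 kcal/mol. The blind forecast of 1.5 kcal/mol for the gap by which the chloro member would lie below the other, both barriers taken in electronic energy above the separated molecules at ωB97M-V/def2-TZVP//B3LYP-D3(BJ)/def2-SVP in the gas phase, came out 0.4 kcal/mol too large, which counts as a hit. Side by side in the calculation, the barrier in electronic energy above the separated molecules at ωB97M-V/def2-TZVP//B3LYP-D3(BJ)/def2-SVP in the gas phase of the fluoro member lies 1.1 kcal/mol above that of the chloro member.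

Now the two transition states, each member in turn. The charges are IAO charges and the bond orders are of Wiberg's kind, in the IAO basis, at B3LYP-D3(BJ)/def2-SVP. The transition state is early in both members. C5 is bonded to the carbon with the halogen. The next bond to ask about is C5-C6, with C3-C8 beside it. At the transition state of the chloro member, C3-C8 is less advanced than C5-C6, and C5-C6 is further along than C3-C8 at the transition state of the fluoro member. The two members are about the same in the share of its change in bond order that C3-C8 has made, the share of its change in bond order that C5-C6 has made, the charge on C3, the charge on C8 and the charge on C6, all at the transition state. One atom remains, C5, bonded to the halogen's carbon: the charge on C5 at the transition state of the chloro member, -0.25 e, is more positive than that at the transition state of the fluoro member, -0.29 e.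

The step ends in the ring products `C=CC(=O)[C@H]1CC=C(Cl)CC1` and `C=CC(=O)[C@H]1CC=C(F)CC1`, and the reaction energy in electronic energy between the separate, relaxed molecules of the two sides at ωB97M-V/def2-TZVP//B3LYP-D3(BJ)/def2-SVP in the gas phase for the chloro member, -48.1 kcal/mol, and that for the fluoro member, -47.2 kcal/mol, are about the same.

Last, the level of the geometries themselves. The calculation there gives a 7.9 kcal/mol barrier in electronic energy above the separated molecules at B3LYP-D3(BJ)/def2-SVP in the gas phase for the chloro member. Next to it stands an 8.9 kcal/mol barrier in electronic energy above the separated molecules at B3LYP-D3(BJ)/def2-SVP in the gas phase for the fluoro member.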